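In `CC[C:3]#[C:2][CH2:4][O:1][S:9]CC>>CC[C:3](=[C:2]=[CH2:4])[S@@:9](CC)=[O:1]` the bond to be made is C3-S9 and the bond to be broken is C4-O1. As drawn, from left to right, this step is a [2,3]-sigmatropic rearrangement of a propargylic sulfenate to an allenyl sulfoxide.

The reactant, `CC[C:3]#[C:2][CH2:4][O:1][S:9]CC`, is an open chain. An ethyl group stands on C3, and a triple bond joins C3 to C2. A single bond links C2 to the methylene carbon C4, which carries two hydrogens and the oxygen O1. O1 has two single bonds, one to C4 and one to the sulfur S9, and S9 carries a second ethyl group. Along this chain three atoms, C2, C4 and O1, separate C3 from S9, and these two end atoms are the ones that become bonded. At the saddle point the reacting atoms C3, C2, C4, O1 and S9 form a ring of five atoms. Both ethyl groups stay on the atoms that carry them in the reactant, and the two hydrogens stay on C4.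

The product is `[CH2:4]=[C:2]=[C:3](CC)[S@:9](=[O:1])CC`, drawn with a defined configuration at sulfur. C3-S9 is its new bond, and S9 now bears C3, O1 and its ethyl group. With C4-O1 lost, the oxygen is bonded to sulfur alone, and O1-S9 rises to a double bond. C2-C4 rises to a double bond, C3-C2 drops to a double bond, and C2 stands between two double bonds. C4 is now a terminal methylene carbon, and C3 bears the ethyl group, the sulfur and C2.

Electronic energies in the gas phase, barriers from the reactant at its lowest located minimum; both levels on geometries from B3LYP-D3(BJ)/def2-SVP. This step's barrier is 26.4 kcal/mol at M06-2X/def2-TZVP and 23.9 kcal/mol at ωB97M-V/def2-TZVP: it moves by -2.5 kcal/mol. In its class, 65 steps computed alike, the same change comes to -1.8 kcal/mol in the median and to between -2.5 kcal/mol and -1.5 kcal/mol in eight of ten: this step lies at the lower edge of that span. For a next step of this class computed alike: add the class's median to the barrier at M06-2X/def2-TZVP and allow for 0.7 kcal/mol: in eight of ten or more of these steps the sum lay that near the barrier at ωB97M-V/def2-TZVP. For this step too the sum came within the allowance: 24.6 kcal/mol, 0.7 kcal/mol from its barrier at ωB97M-V/def2-TZVP; taken as it is, the barrier at M06-2X/def2-TZVP misses that at ωB97M-V/def2-TZVP by 2.5 kcal/mol; this step is itself among the 65 steps counted.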